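Which bonds have to be made and broken in `O=[N+]([O-])c1cccc([C:6]2=[CH:9][C@H:7]3O[C@@H:1]2[CH:2]=[CH:5]3)c1>>O=[N+]([O-])c1cccc(-[c:6]2[cH:9][cH:7]o[cH:1]2)c1.[CH:5]#[CH:2]`, read from left to right?

Start with C7-C5 and C1-C2: those two bonds break, and no pair of atoms that stands apart on the left is joined on the right. The step drawn here, read from left to right, is a retro-Diels-Alder loss of an alkyne from a 7-oxanorbornadiene to a furan.

Take the left side. The reactant is a bicyclic molecule with C7 and C1 as its two ring-junction carbons. Three bridges join them: a single oxygen atom, the pair C9 and C6, and the pair C5 and C2. Within the pair C9 and C6, the bond C9-C6 is double, and within the pair C5 and C2, the bond C2-C5 is double. C6 carries a phenyl ring, and that ring has a nitro group meta to its bond to C6. C9, C7, C1, C2 and C5 each carry one hydrogen.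

Now the right side, which holds two molecules. One is the furan, a five-membered ring of four carbons and one oxygen. In it, C1 stands between the oxygen and C6, and C7 stands between the oxygen and C9, with the nitrophenyl ring on C6. The other is ethyne, made of C2 and C5 alone, each with its one hydrogen, and C2-C5 is a triple bond there. In the furan, drawn with alternating bonds, C7-C9 rises to a double bond, C6-C1 rises to a double bond, and C9-C6 drops to a single bond.

A reaction energy is the difference between the separate, relaxed molecules of the two sides; the two levels differ in how the energy is computed, not in the structures: the geometries are those of B3LYP-D3(BJ)/def2-SVP; all energies are electronic energies in the gas phase. From B3LYP-D3(BJ)/def2-SVP to B3LYP-D3(BJ)/def2-TZVP this step's reaction energy goes from 15.2 kcal/mol to 10.9 kcal/mol, a shift of -4.3 kcal/mol. For this class (242 counted steps), shifts run from -6.1 kcal/mol to -3.8 kcal/mol in eight cases of ten, with a median of -4.5 kcal/mol; among those counted, this step lies inside that span. As to a further step of the class, take 4.5 kcal/mol off the value at B3LYP-D3(BJ)/def2-SVP, and the result estimates that step's reaction energy at B3LYP-D3(BJ)/def2-TZVP, allowing 1.6 kcal/mol, as far as that span reaches from the median; what the margin covers is the shift's spread among the counted steps, not the error of either level. For this step the rule yields 15.2 kcal/mol less 4.5 kcal/mol, that is 10.7 kcal/mol; at B3LYP-D3(BJ)/def2-TZVP the calculation gives 10.9 kcal/mol, 0.2 kcal/mol away, inside the margin.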